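The groups at the reacting atoms can be read directly from the drawing of the step: `C=CC[N+:8](=[CH2:1])[O-:4].CO[C:3]#[CH:2]>>C=CC[N:8]1[CH2:1][C:3](OC)=[CH:2][O:4]1`.

The step drawn here, read from left to right, is a 1,3-dipolar cycloaddition of a nitrone to an alkyne.

The nitrone `C=CC[N+:8](=[CH2:1])[O-:4]` offers three reacting atoms in a row: C1, N8 and O4. C1 is a methylene end, carrying two hydrogens and double-bonded to N8. N8 carries a formal positive charge and, as its third substituent, an allyl group, joined through that group's methylene carbon. O4 is bonded to N8 alone and carries a formal negative charge. The alkyne `[CH:2]#[C:3]OC` offers two reacting atoms, C3 and C2, joined by a triple bond. C3 carries a methoxy group, bound through its oxygen. C2 is the terminal carbon and carries one hydrogen. The double bond of the allyl group is separated from N8 by the methylene carbon, and it is drawn unchanged in the product `C=CCN1CC(OC)=CO1`.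

Between the two sides, two bonds form, each linking an end of the nitrone to an end of the alkyne. C1-C3 forms between the methylene end and the carbon that bears the methoxy group. O4-C2 forms between the oxygen of the nitrone and the terminal carbon of the alkyne. C1-N8, a double bond on the left, is a single bond on the right. C3-C2, a triple bond on the left, is a double bond on the right. N8-O4 is drawn as a single bond on both sides. As drawn, no bond breaks. The product is a ring of five atoms, running N8, C1, C3, C2, O4 and back to N8, and it is drawn with no formal charges. In that ring the allyl group stays on N8 and the methoxy group on C3, C2 keeps its hydrogen, and C1 keeps its two hydrogens. The drawings show connectivity, formal charges and substituents at the two ends of the step.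

At B3LYP-D3(BJ)/def2-SVP in the gas phase: electronic energies, counted from the complex of the two partners; a bond's progress is the share made of its change in Wiberg bond order between the path's two ends. The step has a barrier of 15.2 kcal/mol and a reaction energy of -48.1 kcal/mol. The saddle point in numbers: C1-C3 2.12 Å (bond order 0.34) and O4-C2 2.26 Å (bond order 0.27). 30%: so far, on the mean, the two forming bonds have come at the saddle point; over 223 steps of the class, computed alike, the median is 31%, and the middle eight tenths run from 28% to 33%: this step lies inside that span. These steps split at their median reaction energy, -43.3 kcal/mol: the more downhill half has its saddle points at a median of 29%, the other half at 32%: in this class the bonds have come less far at the saddle points of the more downhill steps; this step is of the more downhill half. Three classes, computed alike and ordered by their median reaction energies, each with that median and, behind it, the median of how far the bonds have come at its saddle points: this step's own class, 223 steps: -43.3 kcal/mol, 31%; 120 steps of the kind a propargyl Claisen-type [3,3]-sigmatropic rearrangement to an allene: -24.9 kcal/mol, 38%; 333 steps of the kind a cheletropic loss of carbon monoxide from a cyclic ketone to a diene: +28.4 kcal/mol, 58%. On a next step of this step's class allow for 3 points to either side of the class's median: eight of ten or more of its steps lie within that; less far the more downhill that next step is.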